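We start at the reactant end, with every bond still as drawn on the left, and we write the whole reaction on the board: `C1CC1[N+:9](=[CH2:1])[O-:7].C/[CH:4]=[CH:8]/C>>C[C@H:4]1[CH2:1][N:9](C2CC2)[O:7][C@@H:8]1C`. Let us take the left-hand side slowly. The molecule `C1CC1[N+:9](=[CH2:1])[O-:7]` has a nitrogen, N9, that carries a formal positive charge. N9 is double-bonded to the methylene carbon C1 and single-bonded to the oxygen O7, which carries a formal negative charge, and N9 also bears a cyclopropyl group. Its partner is `C/[CH:4]=[CH:8]/C`: C4 and C8 are joined by a double bond, each of them carries one methyl group and one hydrogen, and the drawing has the two methyl groups trans across that bond.

As drawn, from left to right, this step is a 1,3-dipolar cycloaddition of a nitrone to an alkene.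

Now we compare the two sides of the arrow. On the right stands `C[C@H:4]1[CH2:1][N:9](C2CC2)[O:7][C@@H:8]1C`, which holds a ring of five atoms. Going round that ring we meet C1, N9, O7, C8 and C4, and then C1 again. Two bonds form to close it: C1-C4 joins the methylene carbon to one alkene carbon, and O7-C8 joins the oxygen to the other. The drawing also asks for two double bonds to go: C1-N9 drops to a single bond, and C4-C8 drops to a single bond. The formal charges on N9 and O7 are gone on the right. The cyclopropyl group stays on N9, and C4 and C8 each keep their methyl group.

We need our conventions on the board as well: unless something else is named, barriers are counted from the complex of the two partners and given in electronic energy, in the gas phase, at B3LYP-D3(BJ)/def2-SVP. Bond orders are Wiberg bond orders in the IAO basis and charges are IAO charges.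

We keep our eyes on two pairs of atoms, C1 with C4 and O7 with C8, and we move along the path towards the product end. Where does the transition state lie? The transition state is reached at 47% of the stretch of the path in which the bonds change. How high does it stand? The climb comes out as a 16.1 kcal/mol barrier in electronic energy above the complex of the two partners at B3LYP-D3(BJ)/def2-SVP in the gas phase, and beside it stands a 19.9 kcal/mol barrier in electronic energy above the complex of the two partners at ωB97M-V/def2-TZVP//B3LYP-D3(BJ)/def2-SVP in the gas phase. And how far have the forming bonds come at that transition state? At the transition state the two forming bonds stand, on average, at 38% of their change in bond order; under 40% counts as early and over 60% as late, so it is early; the per cent of the stretch measures something else, the place on the way. The path runs in one stage.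

Now to C1-C4 and O7-C8 themselves, with their lengths and bond orders. 51% into the stretch of the path in which the bonds change, the electronic energy at B3LYP-D3(BJ)/def2-SVP in the gas phase stands at 15.9 kcal/mol above the complex of the two partners; C1-C4 is 2.13 Å long (bond order 0.45), O7-C8 is 2.11 Å long (0.37). We look again at C1-C4 and O7-C8, this time towards the close of the stretch. 96% into that stretch the energy stands at -15.5 kcal/mol; C1-C4 is 1.61 Å long (bond order 0.94), O7-C8 is 1.62 Å long (0.84). The point at 96% of that stretch is not the path's end: its energy stands 8.5 kcal/mol above the minimum at the product end of the path. The calculation gives a reaction energy of -24.0 kcal/mol in electronic energy between the minima at the two ends of the path at B3LYP-D3(BJ)/def2-SVP in the gas phase.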